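`[CH:6]#[N+:9][NH-:2].COC(OC)[CH:7]=[C:3](C)C`

What happens to the barrier of this cycloaddition when the group on C7 is changed from dimethoxymethyl to tert-butyl?

Let us start with the drawing. The dimethoxymethyl reaction looks like this: `[CH:6]#[N+:9][NH-:2].COC(OC)[CH:7]=[C:3](C)C>>COC(OC)[C@H:7]1[NH:2][N:9]=[CH:6][C:3]1(C)C`. The dipole is `[CH:6]#[N+:9][NH-:2]`: C6 is its carbon end, N9 its middle atom, and N2 its other end, carrying one hydrogen. The alkene has its double bond between C7 and C3. C3 carries two methyl groups, and C7 carries one hydrogen and the group we are changing. In the second reaction the alkene is `CC(C)(C)[CH:7]=[C:3](C)C`, with two methyl groups on C3 again and a tert-butyl group on C7.

The new bonds are C6-C3 and N2-C7, so a five-membered ring closes through C7, N2, N9, C6 and C3. C3-C7 drops to a single bond, and C6-N9 drops from a triple to a double bond. The changed group therefore sits directly on C7, an atom that gains a bond.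

Now think about what one would expect from these structures alone. The forecaster reasoned that the dipole would act as a nucleophile. It reasoned that the tert-butyl group would make the alkene a worse partner for such a dipole, and that it would stand in the way of N2 at C7. It argued that the dimethoxymethyl group would lower the empty orbital of the alkene and would make less trouble for the incoming dipole. It pictured one oxygen of that group near the hydrogen on N2, and it thought this contact would stabilise the transition state. The forecaster concluded that the dimethoxymethyl member would have the lower barrier, and it expected a clear gap between the two members.

The setting, unless another is named: electronic energy, ωB97M-V/def2-TZVP//B3LYP-D3(BJ)/def2-SVP, the gas phase, with a barrier measured from the separated molecules. The blind forecast that the dimethoxymethyl member would have the lower barrier holds: the barrier in electronic energy above the separated molecules at ωB97M-V/def2-TZVP//B3LYP-D3(BJ)/def2-SVP in the gas phase for the dimethoxymethyl member, 9.5 kcal/mol, is lower than that for the tert-butyl member, 10.7 kcal/mol. As for the size of the gap, the blind forecast of 2.5 kcal/mol for the gap by which the dimethoxymethyl member would lie below the other, both barriers taken in electronic energy above the separated molecules at ωB97M-V/def2-TZVP//B3LYP-D3(BJ)/def2-SVP in the gas phase, came out 1.3 kcal/mol too large, which counts as a hit. Set side by side, the barrier in electronic energy above the separated molecules at ωB97M-V/def2-TZVP//B3LYP-D3(BJ)/def2-SVP in the gas phase of the tert-butyl member lies 1.2 kcal/mol above that of the dimethoxymethyl member.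

Next we look at each transition state, with one definition in hand: the bond orders are of Wiberg's kind, in the IAO basis and the charges are IAO charges, at B3LYP-D3(BJ)/def2-SVP. Our group stands on C7. The bond to ask about is N2-C7, and beside it C6-C3. C6-C3 and N2-C7 are about equally far along at the transition state of the dimethoxymethyl member.

How evenly do the two new bonds grow in each member? The synchronicity at the transition state of the dimethoxymethyl member, 0.93, is larger than that at the transition state of the tert-butyl member, 0.83. And where on the path does the transition state stand? The transition state is early in both members. The two members are about the same in the mean share of their change in bond order that the two forming bonds have made, the charge on C6 and the charge on C3, all at the transition state.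

Where does the step end? The two products are `COC(OC)[C@H]1NN=CC1(C)C` and `CC(C)(C)[C@H]1NN=CC1(C)C`. The reaction energy in electronic energy between the separate, relaxed molecules of the two sides at ωB97M-V/def2-TZVP//B3LYP-D3(BJ)/def2-SVP in the gas phase for the dimethoxymethyl member, -68.6 kcal/mol, and that for the tert-butyl member, -67.7 kcal/mol, are about the same.

Now the charges at the two ends of N2-C7. At C7, the charge on C7 at the transition state of the dimethoxymethyl member, -0.17 e, is more negative than that at the transition state of the tert-butyl member, -0.13 e. At N2, the charge on N2 at the transition state of the tert-butyl member, -0.39 e, is more negative than that at the transition state of the dimethoxymethyl member, -0.35 e.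

Does the charge on N2 go along with the barrier here?

In this pair the lower barrier in electronic energy above the separated molecules at ωB97M-V/def2-TZVP//B3LYP-D3(BJ)/def2-SVP in the gas phase goes with the less negative charge on N2 at the transition state.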